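How high is the barrier of this step, and what do its two changing bonds look like at the transition state? The step in question is `c1c(ccn2c1[n:7]cc(c2=O)C(NCc1ccc(F)cc1)=O)C.CNC(=O)[CH2:6][Cl:3]>>c12[n+:7]([CH2:6]C(NC)=O)cc(c(=O)n1ccc(c2)C)C(=O)NCc1ccc(F)cc1.[Cl-:3]`.

The step is a halide displacement at carbon by a pyridine-type nitrogen.

Reading the drawn structures, one bond forms, N7-C6, and one breaks, C6-Cl3. The substrate is built from two six-membered rings that share one nitrogen and one carbon. N7 sits in one of these rings, bonded to the shared carbon and to a ring carbon that bears one hydrogen. Next to that ring carbon stands the carbon carrying the amide side chain with its fluorophenyl group, and beside it the ring carbonyl, attached to the shared nitrogen. C6 is a methylene group between Cl3 and the carbonyl carbon of the methylamide group. In the product N7 carries C6 and a formal positive charge, and Cl3 is a chloride anion.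

Several questions are open. How long are N7-C6 and C6-Cl3 at the transition state? What angle do N7, C6 and Cl3 make there? Which partner gives up charge?

The computed structures give C6-Cl3 of length 1.79 Å at the path's start. Next comes lengths of 1.91 Å for N7-C6 and 2.38 Å for C6-Cl3 at the saddle point, and then N7-C6 at 1.48 Å at the path's product end. The calculation places N7-C6-Cl3 at 174° in the transition structure.

To say how far each bond has changed, GFN2-xTB gave charges and Wiberg bond orders. The two bonds carry a bond order of 0.42 for N7-C6 at the saddle and a bond order of 0.44 for C6-Cl3. As for the charge, the substrate has given up charge at the transition state, and the chloroacetamide has taken up charge at the transition state.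

That leaves the height of the barrier. For the energy, barriers count from the two partners' complex, in gas-phase electronic energy, save where noted. The neural network potential OrbMol v2 gave structures and energies. The step faces a barrier that comes to 35.2 kcal/mol. The path began from a single starting conformer. The potential approximates ωB97M-V/def2-TZVPD.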